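In `C[N+:5](=[CH2:8])[C-:7](C(F)(F)F)[C:9](C(F)F)=[O:4]>>C[N:5]1[CH2:8][O:4][C:9](C(F)F)=[C:7]1C(F)(F)F`, which bonds have to be made and broken, and what becomes of C8-O4, N5-C8, C9-O4 and C7-C9?

The step drawn here, read from left to right, is a ring closure of an acyl azomethine ylide to a 4-oxazoline.

The one new bond is C8-O4, joining the methylene carbon C8 to the ketone oxygen O4. On the left stands a single open-chain molecule with two formal charges, a plus on N5 and a minus on C7. N5 carries a double bond to C8. C9 has a double bond to O4, and a single bond joins it to C7. On the right stands again a single molecule, this time with no formal charges. The new bond closes a five-membered ring of N5, C8, O4, C9 and C7. To your question about breaking: no pair of atoms is parted outright. What is lost is the second bond of each of the two double bonds. N5-C8 drops to a single bond, and C9-O4 drops to a single bond. C7-C9 rises to a double bond inside the new ring. As for what sits at the reacting atoms, C7 bears the trifluoromethyl group, C9 the difluoromethyl group and N5 a methyl group.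

Everything here is at B3LYP-D3(BJ)/def2-SVP in the gas phase, the geometries and harmonic frequencies too; in this class one molecule becomes another; the two reaction energies told here are taken between the reactant and the product, each at its lowest located minimum, as the product side's energy less the reactant side's; 298.15 K, every species an ideal gas at 1 atm; the entropy term means minus the temperature times the entropy of the product side less that of the reactant side, so lost entropy shows as a plus. For this step the calculation gives a reaction energy of -8.3 kcal/mol in electronic energy and of -7.5 kcal/mol in free energy: its correction is +0.8 kcal/mol. By itself the entropy term is +0.1 kcal/mol: no molecule is gained or lost, so almost none of the free motion becomes vibration, or vibration free motion; beside the entropy term stands +0.7 kcal/mol of zero-point energy and thermal enthalpy. Whatever the class, over 17,607 computed steps in which one molecule becomes another, the largest with 26 non-hydrogen atoms, the corrections have their median at +0.1 kcal/mol; -1.6 kcal/mol to +3.1 kcal/mol holds four in five; so the rule by the count of molecules reads, for a step of no known class: its electronic reaction energy unchanged, with 3.0 kcal/mol as the margin. Among 55 counted steps of this class the median correction is +1.3 kcal/mol; +0.8 kcal/mol to +1.8 kcal/mol holds four in five; the step told here stands at the lower end of that range. With the class known, add 1.3 kcal/mol to a further step's electronic reaction energy to get the one in free energy, with a margin of 0.5 kcal/mol, and at least four in five of the counted corrections lie that near the median; a margin here is on the correction alone, not on the reaction energy's own accuracy. Worked on this step, the rule by the count of molecules keeps -8.3 kcal/mol; the calculation has -7.5 kcal/mol; the two lie 0.8 kcal/mol apart, inside the count's margin of 3.0 kcal/mol. The class's rule on this step: -8.3 kcal/mol plus 1.3 kcal/mol gives -7.0 kcal/mol, which lies 0.5 kcal/mol from the computed -7.5 kcal/mol, inside the class's margin of 0.5 kcal/mol; on this step the class's rule is the closer of the two.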